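The drawing is `O=C1CC[N+:4](=[CH2:9])[N-:1]1.CCOC(=O)[C:6]#[CH:5]>>CCOC(=O)[C:6]1=[CH:5][N:1]2C(=O)CC[N:4]2[CH2:9]1`. Begin with what sits on the reacting atoms. In `[CH2:9]=[N+:4]1CCC(=O)[N-:1]1`, N1 carries the negative charge and is bonded to the carbonyl carbon of the ring. N4 carries the positive charge and is double-bonded to C9, a methylene end. N1 and N4 are bonded to each other. That molecule is a five-membered ring holding a carbonyl group. In `[CH:5]#[C:6]C(=O)OCC`, C5 carries a hydrogen and C6 carries the ethyl ester group.

The step drawn here, read from left to right, is a 1,3-dipolar cycloaddition of an azomethine imine to an alkyne.

Two bonds form, C9-C6 and N1-C5. C9-N4 drops to a single bond, and C6-C5 is left as a double bond in the product. The product has two five-membered rings that share a nitrogen-nitrogen bond.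

How hard should this be? The forecaster thought that the acyl group on N1 would damp the nucleophilic character of the dipole. The forecaster reasoned that the barrier would sit a little above that of a bare azomethine imine. It reasoned that the ester on the alkyne and a good orbital match would keep the barrier in check. It reasoned that the ring would spare any conformational penalty. The forecaster reasoned that trading two pi bonds for two sigma bonds would make the step strongly downhill. It expected the charge separation of the dipole to be quenched as well. It thought that an alkyne would release more energy than the matching alkene.

Now for the numbers. The setting, unless another is named: electronic energy, ωB97M-V/def2-TZVP//B3LYP-D3(BJ)/def2-SVP, the gas phase, with a barrier measured from the separated molecules.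

The climb to the saddle point comes out as a barrier of 4.0 kcal/mol in electronic energy above the separated molecules at ωB97M-V/def2-TZVP//B3LYP-D3(BJ)/def2-SVP in the gas phase. The blind forecast of 15.5 kcal/mol for the barrier in electronic energy above the separated molecules at ωB97M-V/def2-TZVP//B3LYP-D3(BJ)/def2-SVP in the gas phase was 11.5 kcal/mol too high.

That bare figure is the bottom rung of a ladder. Next on the ladder comes a barrier of 5.3 kcal/mol in electronic energy with zero-point energy above the separated molecules at ωB97M-V/def2-TZVP//B3LYP-D3(BJ)/def2-SVP in the gas phase. After that stands a barrier of 4.8 kcal/mol in enthalpy above the separated molecules at ωB97M-V/def2-TZVP//B3LYP-D3(BJ)/def2-SVP in the gas phase. Going from electronic energy to enthalpy at B3LYP-D3(BJ)/def2-SVP in the gas phase moves the barrier, counted from the separated molecules, by 0.8 kcal/mol: the two values count as about the same.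

The ladder then reaches a barrier of 18.0 kcal/mol in free energy (harmonic, 1 atm) above the separated molecules at ωB97M-V/def2-TZVP//B3LYP-D3(BJ)/def2-SVP in the gas phase. Going from electronic energy to free energy (harmonic, 1 atm) at B3LYP-D3(BJ)/def2-SVP in the gas phase raises the barrier, counted from the separated molecules, by 14.0 kcal/mol. The next rung is a barrier of 18.8 kcal/mol in free energy (low modes after Grimme, 1 atm) above the separated molecules at ωB97M-V/def2-TZVP//B3LYP-D3(BJ)/def2-SVP in the gas phase.

The standard state of a free energy for dissolved molecules fixes the concentration at which each molecule is counted, and that concentration goes by the molar scale in place of a pressure. With that choice the ladder shows a barrier of 16.1 kcal/mol in free energy (harmonic, 1 M) above the separated molecules at ωB97M-V/def2-TZVP//B3LYP-D3(BJ)/def2-SVP in the gas phase. The top rung is a barrier of 16.9 kcal/mol in free energy (low modes after Grimme, 1 M) above the separated molecules at ωB97M-V/def2-TZVP//B3LYP-D3(BJ)/def2-SVP in the gas phase.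

Now to where the step leads. The step has a reaction energy of -57.7 kcal/mol in electronic energy between the minima at the two ends of the path at ωB97M-V/def2-TZVP//B3LYP-D3(BJ)/def2-SVP in the gas phase. The step also has a reaction energy of -58.5 kcal/mol in electronic energy between the minima at the two ends of the path at B3LYP-D3(BJ)/def2-SVP in the gas phase. The two sides have a reaction energy of -67.6 kcal/mol in electronic energy between the separate, relaxed molecules of the two sides at ωB97M-V/def2-TZVP//B3LYP-D3(BJ)/def2-SVP in the gas phase. The blind forecast of -48.0 kcal/mol for the reaction energy in electronic energy between the separate, relaxed molecules of the two sides at ωB97M-V/def2-TZVP//B3LYP-D3(BJ)/def2-SVP in the gas phase was 19.6 kcal/mol too high.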